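Study notes on one step. What the forecaster could see: the structures, the bonds that change, the level, the medium and what was asked. What it could not see: any number of the calculation.

The reaction as drawn is `FC(F)(F)[C:8]([CH:3]=[CH2:6])=[CH2:7].Clc1ccccc1[CH:4]=[O:5]>>FC(F)(F)[C:8]1=[CH:3][CH2:6][C@@H:4](c2ccccc2Cl)[O:5][CH2:7]1`. The step drawn here, read from left to right, is a hetero-Diels-Alder reaction of a diene with a heterodienophile. Partner A is `[CH2:6]=[CH:3][C:8](=[CH2:7])C(F)(F)F`, which bears C3, C6, C7 and C8, and partner B is `[O:5]=[CH:4]c1ccccc1Cl`, which bears C4 and O5.

Reading the drawing, for my own later use. C8 sits between C3 and C7 and carries the trifluoromethyl group. C3 bears one hydrogen and links C8 to C6. C6 and C7 are the two methylene ends of the diene. C4 is the carbonyl carbon of partner B, and it carries a hydrogen and the aryl ring, which has chlorine on the ring position next to C4. Two bonds form: C6-C4 and C7-O5. The product ring has six atoms, C8, C3, C6, C4, O5 and C7. In the drawn product, C3-C8 is a double bond, and C6-C3, C8-C7 and C4-O5 are single bonds.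

The forecaster reasoned that C4 would be the more electrophilic end of the carbonyl group and O5 the more nucleophilic end. It concluded that C6-C4 would be the shorter forming bond at the transition state and C7-O5 the longer one. The forecaster argued that the trifluoromethyl group would withdraw density from the diene and weaken its donation into the carbonyl group. The aryl group on C4 should also lower the reactivity of the carbonyl group through conjugation. The forecaster thought these groups would work against the reaction, and it expected the barrier in enthalpy to carry that cost. The forecaster judged that the transition state would be central, lying midway between reactants and product. It reasoned that a moderate reaction energy and two bonds at intermediate stages would point that way.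

Now the calculation. The transition state here is the endo one, with the reacting atoms in a ring of six. What do the forming bonds look like at that point? The optimised structure has a C6-C4 distance of 2.14 Å at the transition state. The forecast of 2.05 Å for C6-C4 turned out 0.09 Å too short, which counts as a hit. The other forming bond stands at a C7-O5 distance of 1.91 Å. The forecast of 2.30 Å for C7-O5 turned out 0.39 Å too long. The guess that C6-C4 would be the shorter forming bond did not hold. For scale, the closed ring carries a C6-C4 distance of 1.55 Å at the product end of the path and a C7-O5 distance of 1.42 Å.

One convention before the next numbers: the charges are IAO charges and the bond orders are of Wiberg's kind, in the IAO basis, at B3LYP-D3(BJ)/def2-SVP. Around the diene frame, the saddle point shows a bond order of 1.39 for C3-C8 at the transition state, a bond order of 1.44 for C6-C3 and a bond order of 1.38 for C8-C7. The carbonyl group there has a bond order of 1.40 for C4-O5. Then the two new bonds: the bond order of C6-C4 at the transition state, 0.41, and that of C7-O5, 0.44, are about the same. How far along is that? C6-C4 has made 42% of its change in bond order at the transition state, and C7-O5 has made 46% of its change in bond order. The two forming bonds have made 44% of their change in bond order on average. At the transition state, C7-O5 and C6-C4 are about equally far along. Along the path the bonds change in one stage. The blind forecast that the transition state would be central holds: the transition state is central.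

Where does the charge go? Partner A has given up 0.15 e of charge at the transition state, and partner B has taken up 0.15 e of charge at the transition state. Atom by atom, the calculation sets C7 with a charge of -0.25 e at the reactant end of the path beside C7 with a charge of -0.11 e at the transition state. For the carbonyl carbon, the pair is C4 with a charge of 0.25 e at the reactant end of the path and C4 with a charge of 0.16 e at the transition state. On the frontier orbitals, the gap from the HOMO of partner B to the LUMO of partner A at B3LYP-D3(BJ)/def2-SVP, 5.6 eV, is larger than the gap from the HOMO of partner A to the LUMO of partner B at B3LYP-D3(BJ)/def2-SVP, 5.0 eV.

Energies now. Unless the sentence names something else, read every energy as enthalpy at ωB97M-V/def2-TZVP on geometries from B3LYP-D3(BJ)/def2-SVP in the gas phase and every barrier as measured from the separated molecules. On the cost of distortion, the electronic distortion energy of partner A at B3LYP-D3(BJ)/def2-SVP in the gas phase, 27.1 kcal/mol, is larger than that of partner B, 10.8 kcal/mol. Set against it is an electronic interaction energy of -23.1 kcal/mol between the two distorted partners at the transition state at B3LYP-D3(BJ)/def2-SVP in the gas phase. Over the whole step the calculation has a reaction energy of -25.3 kcal/mol at ωB97M-V/def2-TZVP//B3LYP-D3(BJ)/def2-SVP in the gas phase, in enthalpy, between the separate, relaxed molecules of the two sides. And the climb to the saddle point? Next comes a 14.9 kcal/mol barrier at B3LYP-D3(BJ)/def2-SVP in the gas phase, in electronic energy, above the separated molecules. The value to keep is a 21.9 kcal/mol barrier at ωB97M-V/def2-TZVP//B3LYP-D3(BJ)/def2-SVP in the gas phase, in enthalpy, above the separated molecules. The blind forecast of 29.0 kcal/mol for the barrier in enthalpy above the separated molecules at ωB97M-V/def2-TZVP//B3LYP-D3(BJ)/def2-SVP in the gas phase turned out 7.1 kcal/mol too high.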